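I look at the bonds that have to change in `C[C:9]([CH3:4])=[CH:8][N-:1][N+:10]#[C:6]c1ccncc1>>C[C:9](=[CH2:4])/[CH:8]=[N:1]\[N:10]=[CH:6]\c1ccncc1`. H4-C4 has to break. H4-C6 has to form. As drawn, from left to right, this step is a [1,6] shift of hydrogen from a methyl group, cis to the dipole on the far carbon of the vinyl group, to the nitrile carbon of an N-vinyl nitrile imine, giving an azine. This shift is one of two rival steps of this nitrile imine, and this calculation does not show it to beat the other, ring closure to a 4H-pyrazole.

Now the atoms around them. C4 is a methyl carbon on C9, and C9 carries a second methyl group. C9 is double-bonded to C8. C8 is joined to N1, which bears the minus charge as drawn. N10 bears the plus charge and is triple-bonded to C6. C6 carries a pyridine ring. I read the chain through to the product. C4-C9 rises to a double bond, C9-C8 drops to a single bond, C8-N1 rises to a double bond, and N10-C6 drops to a double bond. Both formal charges are gone.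

H4 has to travel from C4 to C6. I fix the two ends. The reactant has H4-C4 measuring 1.11 Å at the reactant end of the path. The product has H4-C6 measuring 1.10 Å at the product end of the path.

Where does H4 sit at the saddle point? Is it nearer C4 or C6? The optimised structure has 1.38 Å for H4-C6 and 1.34 Å for H4-C4 at the transition state.

How far has each bond come? I need the convention for that: charges are IAO charges and bond orders are Wiberg bond orders in the IAO basis, at B3LYP-D3(BJ)/def2-SVP. H4-C6 stands at 46% of its change in bond order at the transition state, and H4-C4 stands at 47% of its change in bond order. H4-C4 and H4-C6 are about equally far along at the transition state. The calculation also gives a synchronicity of 0.98 at the transition state. This is a central transition state, and the path has a single stage.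

What does the hydrogen's charge do on the way? H4 carries 0.13 e on H4 at the reactant end of the path and 0.12 e on H4 at the transition state.

What moves at the saddle point? I find a single imaginary frequency of 1285i cm-1, and H4-C6 makes up 49% of the stretching of the two forming and breaking bonds in the imaginary mode.

Now the height of the climb. Energies are given in electronic energy with zero-point energy at ωB97M-V/def2-TZVP//B3LYP-D3(BJ)/def2-SVP in the gas phase and a barrier is counted from the minimum at the reactant end of the path, unless something else is named. The calculation gives a 20.0 kcal/mol barrier in electronic energy with zero-point energy above the minimum at the reactant end of the path at ωB97M-V/def2-TZVP//B3LYP-D3(BJ)/def2-SVP in the gas phase.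

Does a polar continuum change that picture? The barrier, counted from the reactant at its lowest located minimum, moves by 0.3 kcal/mol on the way from the gas phase into the SMD (solvation model based on density) continuum model of acetonitrile, at B3LYP-D3(BJ)/def2-SVP, in electronic energy: the two values count as about the same.

Where does the step end? I close the path with a -29.3 kcal/mol reaction energy in electronic energy with zero-point energy between the minima at the two ends of the path at ωB97M-V/def2-TZVP//B3LYP-D3(BJ)/def2-SVP in the gas phase.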